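`COC(=O)[C:4]1=[C:6](Cl)[N:5](C)[C:7](=[O:1])[C:9]1=[O:3]>>COC(=O)[C:4](/[C:6](Cl)=[N:5]/C)=[C:9]=[O:3].[C-:7]#[O+:1]`

`COC(=O)[C:4]1=[C:6](OC)[N:5](C)[C:7](=[O:1])[C:9]1=[O:3]>>COC(=O)[C:4](/[C:6](OC)=[N:5]/C)=[C:9]=[O:3].[C-:7]#[O+:1]`

As drawn, from left to right, either reaction is a loss of carbon monoxide from a pyrrole-2,3-dione to an imidoylketene.

The chloro member and the methoxy member share the same ring, the same bond changes and the same kind of products. Each starts from a five-membered ring of four carbons and one nitrogen. Going round that ring, C4 carries a methyl ester and is double-bonded to C6, N5 carries a methyl group, C7 is the amide carbonyl with O1, and C9 is the ketone carbonyl with O3. Two bonds break, N5-C7 and C7-C9, and the drawing has no new bond forming. The carbon monoxide on the product side is C7 with O1. What remains is an open chain, the imidoylketene. In it N5-C6 rises to a double bond, C9-C4 rises to a double bond, and C4-C6 drops to a single bond; in the carbon monoxide, C7-O1 rises to a triple bond. C4 keeps its ester and now holds the ketene unit through C9 and O3. The one group that changes sits on C6: chlorine in the chloro member, a methoxy group in the methoxy member. C6 is bonded directly to N5, one end of the breaking bond N5-C7, and the group stays on C6 in the product.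

The barriers are given in electronic energy, in the gas phase; both members' barriers are counted from the reactant at its lowest located minimum; two barriers that lie 1.0 kcal/mol or less apart count as too close to call; the geometries come from B3LYP-D3(BJ)/def2-SVP for both levels. The chloro member comes to a barrier of 41.3 kcal/mol at B3LYP-D3(BJ)/def2-SVP, the methoxy member to one of 46.6 kcal/mol; the chloro member's is the lower by 5.3 kcal/mol. The barriers at B3LYP-D3(BJ)/def2-TZVP are 36.9 kcal/mol for the chloro member and 41.4 kcal/mol for the methoxy member: the chloro member has the lower barrier, by 4.5 kcal/mol. Set against B3LYP-D3(BJ)/def2-SVP, B3LYP-D3(BJ)/def2-TZVP moves the chloro member's barrier by -4.4 kcal/mol and the methoxy member's by -5.2 kcal/mol; the gap, the methoxy member's barrier less the chloro member's, goes from +5.3 kcal/mol to +4.5 kcal/mol: a move of 0.8 kcal/mol. Across 202 counted pairs of 139 reactions in this class, a single barrier moves by a median of 5.1 kcal/mol, the gap of a pair by a median of 0.3 kcal/mol, signs left aside; eight of ten gaps stay within 0.5 kcal/mol; among the 139 pairs with a called gap at B3LYP-D3(BJ)/def2-SVP the order is the same at B3LYP-D3(BJ)/def2-TZVP for 126, the other way round for none and too close to call for 13; the count takes in this pair too. With a further pair of the class in view, what the gap is at B3LYP-D3(BJ)/def2-SVP serves as the estimate at B3LYP-D3(BJ)/def2-TZVP, and eight of ten stay within 0.5 kcal/mol of that; the barriers themselves move at least twice as far: 5.1 kcal/mol in the median against 0.3 kcal/mol; how true either level is lies outside these numbers. With 0.8 kcal/mol, the move of this pair's gap lies beyond the allowance of 0.5 kcal/mol; the chloro member has the lower barrier at B3LYP-D3(BJ)/def2-SVP and at B3LYP-D3(BJ)/def2-TZVP alike: the order holds.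

How often such an estimate holds was counted on some computed cases of the class; for further cases it may hold less often.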